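Read from the drawing, `C[Si](C)(C)C[C:4]#[N+:9][N-:2][CH:7]=[CH2:8]>>C[Si](C)(C)C[C:4]1=[N:9][N:2]=[CH:7][CH2:8]1` has a trimethylsilylmethyl group on C4, the nitrile carbon of the open chain, and a terminal methylene carbon, C8, at the end of the vinyl group that N2 bears. As drawn, from left to right, this step is a 1,5-electrocyclisation of an N-vinyl nitrile imine. The reactant `[CH2:8]=[CH:7][N-:2][N+:9]#[C:4]C[Si](C)(C)C` is an open chain in which C4, N9, N2, C7 and C8 stand in a row, with C4 and N9 joined by a triple bond. N9 carries a formal plus charge and N2, its neighbour, a formal minus charge. C7, the inner vinyl carbon, carries one hydrogen and C8 carries two. Silicon is attached to no reacting atom: one methylene separates it from C4. The product `C[Si](C)(C)C[C:4]1=[N:9][N:2]=[CH:7][CH2:8]1` is a neutral ring of five atoms, three carbons and two adjacent nitrogens, with the trimethylsilylmethyl group standing on the ring at C4. The new bond is C4-C8, a single bond between the two ends of the chain; it is the one bond drawn as forming, and no bond is drawn as breaking. C4-N9, drawn triple in the reactant, is drawn double in the product. C7-C8 drops to a single bond. N2-C7 rises to a double bond. The formal charges on N9 and N2 are gone on the product side. A single level serves throughout, B3LYP-D3(BJ)/def2-SVP in the gas phase, for geometries and harmonic frequencies too; the class is one in which one molecule becomes another; both reaction energies are differences between the reactant and the product, each at its lowest located minimum, product side less reactant side; each species counts as an ideal gas at 1 atm, 298.15 K. In electronic energy the reaction energy is -36.7 kcal/mol, in free energy -33.1 kcal/mol: this step's correction comes to +3.6 kcal/mol. Of this correction +0.6 kcal/mol is zero-point energy and thermal enthalpy and +3.0 kcal/mol the entropy term. Class aside, over 14,077 computed steps in which one molecule becomes another, none larger than 26 non-hydrogen atoms, the median correction is 0.0 kcal/mol, four in five from -1.7 kcal/mol to +2.8 kcal/mol; so a step of no known class is estimated by its electronic reaction energy unchanged, with 2.8 kcal/mol as the margin. For the 133 steps counted in this class alone the correction has a median of +3.5 kcal/mol and spans +2.4 kcal/mol to +4.0 kcal/mol in four cases of five; this step lies inside that range. With the class known, add 3.5 kcal/mol to a further step's electronic reaction energy to get the one in free energy, with a margin of 1.1 kcal/mol, as far as that range reaches from the median; neither margin says how accurate a reaction energy is at this level: each measures the spread of the correction. Here the rule by the count of molecules leaves -36.7 kcal/mol as it stands, and the calculation gives -33.1 kcal/mol: a gap of 3.6 kcal/mol, outside that rule's margin of 2.8 kcal/mol. The class's rule, worked likewise: -36.7 kcal/mol plus 3.5 kcal/mol gives -33.2 kcal/mol, 0.1 kcal/mol from the computed -33.1 kcal/mol, inside the class's margin of 1.1 kcal/mol; on this step the class's rule is the closer of the two. With the geometries unchanged, a better level, ωB97M-V/def2-TZVP, gives this step an electronic reaction energy of -47.7 kcal/mol.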